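Start with what you can read off the drawing, `C[C:10]#[N+:1][CH-:5]/[CH:6]=[C:9](/Cl)[CH3:2]>>C/[CH:10]=[N:1]/[CH:5]=[CH:6]\[C:9](Cl)=[CH2:2]`: a methyl group sits on C10, and C9 carries a chlorine and the methyl carbon C2, which holds H2.

The step drawn here, read from left to right, is a [1,6] shift of hydrogen from a methyl group, cis to the dipole on the far carbon of the vinyl group, to the nitrile carbon of a C-vinyl nitrile ylide, giving a 2-azatriene.

What is the molecule on the left? An open chain with formal charges on two neighbouring atoms: plus on N1, minus on C5, and C5 carries one hydrogen and is joined to C6. What is the molecule on the right? An open chain with no formal charges. Which bonds change? H2-C2 breaks and H2-C10 forms, as H2 passes from C2 to C10. C2-C9 rises to a double bond, and C2 becomes a methylene end. C9-C6 drops to a single bond. C6-C5 rises to a double bond. The triple bond at N1 is drawn double on the right.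

The geometries are those optimised in the gas phase, and a solvent model enters by single-point energies on them; every barrier is taken from the reactant at its lowest located minimum; the level is B3LYP-D3(BJ)/def2-SVP throughout, and the kind of energy is electronic. This step has a barrier of 13.9 kcal/mol in a conductor-like polarizable continuum model of acetonitrile and one of 14.5 kcal/mol in the SMD (solvation model based on density) continuum model of acetonitrile; that makes a shift of +0.6 kcal/mol. In the class as counted, 166 steps, the barrier shifts by a median of +0.6 kcal/mol, in eight of ten steps by +0.5 kcal/mol to +0.8 kcal/mol; this step, itself counted, lies within that span. Should a further step of the class come up, add 0.6 kcal/mol to its barrier in the conductor-like model of acetonitrile to estimate the one in the SMD model of acetonitrile, the margin being 0.2 kcal/mol, the farthest that the span runs from its median; the margin is on the shift alone, not on how true either model is. Put to this step, the rule gives 13.9 kcal/mol plus 0.6 kcal/mol, or 14.5 kcal/mol: to the tenth the barrier computed in the SMD model of acetonitrile; had nothing been added, 0.6 kcal/mol would lie between the two.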